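Here is the step on the board, and you read it from left to right: `COC(=O)[C:2](/[CH:4]=[N:9]/c1ccoc1)=[N+:1]=[N-:8]>>COC(=O)[c:2]1[cH:4][n:9](-c2ccoc2)[n:8][n:1]1`. As drawn, from left to right, this step is a ring closure of an alpha-diazoimine to a 1,2,3-triazole.

What sits at the reacting atoms? On C2 you find the methyl ester group, and C2 also carries the diazo unit, with N1 as its inner nitrogen, formally positive, and N8 as its outer nitrogen, formally negative. C2 is bonded to C4, which bears one hydrogen and is double-bonded to N9. And what does N9 carry? A furan ring, attached through one of its carbons. In the reactant you have an open chain, with N8 at one end and N9 at the other.

Which bond is new? N9-N8 forms, the one new bond of the drawing, and it closes a five-membered ring of C2, C4, N9, N8 and N1. Now write the product with localised bonds. What do you see? N9-C4 and C2-N1 each drop to a single bond, and C4-C2 gains double-bond character. N9 has N8 and C4 as ring neighbours, with the furan ring as its third substituent. The product carries no formal charges.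

A solvent model enters by single points alone, on the geometries optimised in the gas phase; each barrier stands above the reactant at its lowest located minimum; barriers are told in electronic energy, at B3LYP-D3(BJ)/def2-SVP. From a conductor-like polarizable continuum model of acetonitrile to the SMD (solvation model based on density) continuum model of acetonitrile this step's barrier goes from 7.9 kcal/mol to 7.3 kcal/mol, and the shift is -0.6 kcal/mol. Among the steps counted for the class, 92 in all, the shifts centre on a median of -0.6 kcal/mol, with eight of ten inside -0.7 kcal/mol to -0.4 kcal/mol; this step belongs to those counted and lies within that span. Turning to a further step of this class, the barrier in the SMD model of acetonitrile is estimated as the one in the conductor-like model of acetonitrile less 0.6 kcal/mol; the margin that goes with the estimate is 0.2 kcal/mol (so far does the span reach from its median); no error of a continuum model is in that margin, only the spread of the shift. Put to this step, the rule gives 7.9 kcal/mol less 0.6 kcal/mol, or 7.3 kcal/mol: to the tenth the barrier computed in the SMD model of acetonitrile; had nothing been taken off, 0.6 kcal/mol would lie between the two.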